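In `O=[C:8]=[C:4](Cl)Cl.CCC(=O)C(C)(C)[C:2]#[CH:5]>>CCC(=O)C(C)(C)[C:2]1=[CH:5][C:4](Cl)(Cl)[C:8]1=O`, which groups sit on or next to the reacting atoms, and which bonds change between them?

As drawn, from left to right, this step is a [2+2] cycloaddition of a ketene with an alkyne to a cyclobutenone.

In the ketene, C4 bears two chlorine atoms and is doubly bonded to C8, and C8 bears a doubly bonded oxygen. In the alkyne, C5 is the terminal carbon and carries one hydrogen, while C2 carries a carbon with two methyl groups, and that carbon is attached to the carbonyl carbon of an ethyl ketone. Two bonds form between the molecules. C4-C5 forms, joining the chlorine-bearing carbon to the hydrogen-bearing end of the alkyne. C8-C2 forms, joining the carbon that bears oxygen to the substituted end of the alkyne. C4-C8 drops to a single bond. C2-C5, triple in the alkyne, is a double bond in the product. The product is a four-membered ring, with C8 as its carbonyl carbon, C4 as its dichlorinated carbon and the ketone side chain on C2.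

As its zero a barrier has the separated molecules; no structure was relaxed in a solvent model: each such model acts on the gas-phase geometries as they are; every barrier here is an electronic energy at B3LYP-D3(BJ)/def2-SVP. In the gas phase this step's barrier is 9.6 kcal/mol; in a conductor-like polarizable continuum model of toluene it is 8.3 kcal/mol: the change of medium shifts the barrier by -1.3 kcal/mol. Across the 102 steps counted in this class, the shift of the barrier has -0.9 kcal/mol as its median and -1.5 kcal/mol to -0.2 kcal/mol as the span of eight in ten; this step belongs to those counted and lies within that span. Where a further step of this class comes in, the barrier in the gas phase less 0.9 kcal/mol serves as the estimate of the one in the conductor-like model of toluene, plus or minus 0.7 kcal/mol (so far does the span reach from its median); what the margin covers is the shift's spread among the counted steps, not a model's error; the margin of this class is larger than half of its median shift (0.7 kcal/mol against 0.9 kcal/mol): in eight of ten counted steps the barrier shifts the same way, by -1.5 kcal/mol at one end and -0.2 kcal/mol at the other, so the class gives the direction and not the size. For the step at hand, 9.6 kcal/mol less 0.9 kcal/mol gives 8.7 kcal/mol, while the conductor-like model of toluene gives 8.3 kcal/mol, so that 0.4 kcal/mol lies between the two, inside the margin; the barrier in the gas phase, left as it is, lies 1.3 kcal/mol from the value computed in the conductor-like model of toluene.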